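`C1CCC(/[CH:8]=[S+:2]/[O-:7])C1.FC(F)(F)[C:3]#[C:4]C(F)(F)F`

C8 carries a hydrogen and a cyclopentyl ring and is double-bonded to S2, whose other neighbour, O7, holds the negative charge against the positive sulfur. Across from it, C3 and C4 share a triple bond, and each carries a trifluoromethyl group. The reaction as drawn is `C1CCC(/[CH:8]=[S+:2]/[O-:7])C1.FC(F)(F)[C:3]#[C:4]C(F)(F)F>>FC(F)(F)[C:3]1=[C:4](C(F)(F)F)[O:7][S:2][C@H:8]1C1CCCC1`. The step drawn here, read from left to right, is a 1,3-dipolar cycloaddition of a sulfine (a thiocarbonyl oxide) to an alkyne. C8-C3 and O7-C4 form, closing a five-membered ring of C3, C4, O7, S2 and C8. C8-S2 drops to a single bond, and C3-C4 drops to a double bond.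

From these structures the forecaster expected C8 to be the nucleophilic end of the three-atom unit, probably mistakenly, as in a sulfine that end is usually taken to be the oxygen. The forecaster reasoned that the two trifluoromethyl groups would make the alkyne a strongly electrophilic partner. The barrier should then lie below that of an unactivated alkyne. The forecaster reasoned that two new sigma bonds should replace two pi bonds and release a great deal of energy. The forecaster thought the carbon-sulfur pi bond a weak one to give up. The forecaster judged that the sulfur-oxygen single bond in the ring would be of ordinary strength at best, which should keep the release below that of an all-carbon ring.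

Now the height of the climb. Barriers are counted from the separated molecules; unless something else is named they are given in electronic energy, in the gas phase, at ωB97M-V/def2-TZVP//B3LYP-D3(BJ)/def2-SVP. The calculation gives a 13.0 kcal/mol barrier in electronic energy above the separated molecules at ωB97M-V/def2-TZVP//B3LYP-D3(BJ)/def2-SVP in the gas phase. The blind forecast of 14.0 kcal/mol for the barrier in electronic energy above the separated molecules at ωB97M-V/def2-TZVP//B3LYP-D3(BJ)/def2-SVP in the gas phase came out 1.0 kcal/mol too high, which counts as a hit.

Counting zero-point energy, the saddle point stands at a 14.0 kcal/mol barrier in electronic energy with zero-point energy above the separated molecules at ωB97M-V/def2-TZVP//B3LYP-D3(BJ)/def2-SVP in the gas phase. Enthalpy gives a 13.5 kcal/mol barrier in enthalpy above the separated molecules at ωB97M-V/def2-TZVP//B3LYP-D3(BJ)/def2-SVP in the gas phase. Free energy brings a 28.0 kcal/mol barrier in free energy (harmonic, 1 atm) above the separated molecules at ωB97M-V/def2-TZVP//B3LYP-D3(BJ)/def2-SVP in the gas phase. The treatment of low modes after Grimme places each vibration's entropy between that of a harmonic oscillator and that of a free rotor, closer to the rotor the softer the vibration, while zero-point energy and enthalpy stay harmonic. With that treatment the step has a 28.3 kcal/mol barrier in free energy (low modes after Grimme, 1 atm) above the separated molecules at ωB97M-V/def2-TZVP//B3LYP-D3(BJ)/def2-SVP in the gas phase. The molar standard state gives a 26.1 kcal/mol barrier in free energy (harmonic, 1 M) above the separated molecules at ωB97M-V/def2-TZVP//B3LYP-D3(BJ)/def2-SVP in the gas phase. Low modes and the molar standard state combined give a 26.4 kcal/mol barrier in free energy (low modes after Grimme, 1 M) above the separated molecules at ωB97M-V/def2-TZVP//B3LYP-D3(BJ)/def2-SVP in the gas phase.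

The same geometries can be taken to other levels. The barrier in electronic energy above the separated molecules in the gas phase, always with the saddle point and the minima on both sides as optimised at B3LYP-D3(BJ)/def2-SVP, comes to 2.2 kcal/mol at B3LYP-D3(BJ)/def2-SVP, 5.3 kcal/mol at M06-2X/6-31G(d), 10.3 kcal/mol at ωB97X-D/6-311+G(d,p), 17.0 kcal/mol at ωB97X-D/def2-TZVP and 13.0 kcal/mol at ωB97M-V/def2-TZVP. Set against the geometry's own level, in electronic energy in the gas phase, the change from B3LYP-D3(BJ)/def2-SVP to M06-2X/6-31G(d)//B3LYP-D3(BJ)/def2-SVP raises the barrier, counted from the separated molecules, by 3.1 kcal/mol. Next, in electronic energy in the gas phase, the change from B3LYP-D3(BJ)/def2-SVP to ωB97X-D/6-311+G(d,p)//B3LYP-D3(BJ)/def2-SVP raises the barrier, counted from the separated molecules, by 8.1 kcal/mol. Then, in electronic energy in the gas phase, the change from B3LYP-D3(BJ)/def2-SVP to ωB97X-D/def2-TZVP//B3LYP-D3(BJ)/def2-SVP raises the barrier, counted from the separated molecules, by 14.9 kcal/mol.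

Solvent comes last. Going from the gas phase to a conductor-like polarizable continuum model of toluene at B3LYP-D3(BJ)/def2-SVP, in electronic energy, moves the barrier, counted from the separated molecules, by 1.0 kcal/mol, which counts as about the same. Likewise, going from the gas phase to the SMD (solvation model based on density) continuum model of toluene at B3LYP-D3(BJ)/def2-SVP, in electronic energy, raises the barrier, counted from the separated molecules, by 1.2 kcal/mol. For the other solvent, going from the gas phase to a conductor-like polarizable continuum model of acetonitrile at B3LYP-D3(BJ)/def2-SVP, in electronic energy, raises the barrier, counted from the separated molecules, by 1.9 kcal/mol. Finally, going from the gas phase to the SMD (solvation model based on density) continuum model of acetonitrile at B3LYP-D3(BJ)/def2-SVP, in electronic energy, raises the barrier, counted from the separated molecules, by 1.3 kcal/mol.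

Now the ring product. The step has a reaction energy of -56.5 kcal/mol in electronic energy between the minima at the two ends of the path at ωB97M-V/def2-TZVP//B3LYP-D3(BJ)/def2-SVP in the gas phase. The starting level has a reaction energy of -65.7 kcal/mol in electronic energy between the minima at the two ends of the path at B3LYP-D3(BJ)/def2-SVP in the gas phase. The separate molecules show a reaction energy of -61.2 kcal/mol in electronic energy between the separate, relaxed molecules of the two sides at ωB97M-V/def2-TZVP//B3LYP-D3(BJ)/def2-SVP in the gas phase. The blind forecast of -38.0 kcal/mol for the reaction energy in electronic energy between the separate, relaxed molecules of the two sides at ωB97M-V/def2-TZVP//B3LYP-D3(BJ)/def2-SVP in the gas phase came out 23.2 kcal/mol too high.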